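Seeing `O=[c:1]1[o:8][c:2](-c2ccc(C3OCCO3)s2)[n:7][s:3]1>>O=[C:1]=[O:8].c1cc([C:2]#[N+:7][S-:3])sc1C1OCCO1`, the forecaster starts from the five-membered ring on the left, whose atoms are C1, O8, C2, N7 and S3. The step drawn here, read from left to right, is a loss of carbon dioxide from a 1,3,4-oxathiazol-2-one to a nitrile sulfide. O8 links C1 to C2, N7 stands between C2 and S3, and S3 closes the ring back to C1. C1 carries a carbonyl oxygen outside the ring, and C2 carries a thienyl group whose own ring bears a dioxolane acetal. Two bonds break, C2-O8 and S3-C1. C1 and O8 leave with the carbonyl oxygen, while C2, N7 and S3 stay with the thienyl group. C1-O8 rises to a double bond in carbon dioxide, and C2-N7 rises to a triple bond in the other fragment. On the right, N7 bears a formal positive charge and S3 a formal negative charge.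

The forecaster reasoned that the ring would open by losing both bonds in one movement. It thought that the very stable carbon dioxide would supply the driving force and would partly pay for the reactive fragment. The two breaking bonds were expected to differ. The forecaster assumed that S3-C1 would be the longer and weaker bond. It reasoned that sulfur should tolerate the negative charge that this cleavage would place on it. The saddle point should show S3-C1 stretched further, and C2-O8 should be stretched less. For the barrier, the forecaster argued that the thienyl group would help the emerging triple bond and the positive character on N7. That help should lower the barrier slightly. The dioxolane acetal was thought to be too remote to have much influence. The forecaster reasoned that the step would need heating and still run cleanly, and it inferred its barrier from that. One very stable and one rather unstable fragment should form. The forecaster concluded that the transition state should stand midway between ring and fragments. It pictured the ring clearly opened at sulfur with the carbon-oxygen bond still partly intact. It judged that transition state central.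

The height of the climb comes next, and the way it is counted has to be settled beforehand. Here barriers are counted from the reactant at its lowest located minimum; unless something else is named they are given in electronic energy, in the gas phase, at ωB97M-V/def2-TZVP//B3LYP-D3(BJ)/def2-SVP. With the saddle point and the minima on both sides kept as optimised at B3LYP-D3(BJ)/def2-SVP, the barrier in electronic energy above the reactant at its lowest located minimum in the gas phase comes to 33.6 kcal/mol at B3LYP-D3(BJ)/def2-SVP, 34.4 kcal/mol at B3LYP/6-31G(d), 41.6 kcal/mol at M06-2X/6-31G(d), 40.8 kcal/mol at PBE0-D3(BJ)/def2-TZVP and 41.8 kcal/mol at ωB97M-V/def2-TZVP. The blind forecast of 32.0 kcal/mol for the barrier in electronic energy above the reactant at its lowest located minimum at ωB97M-V/def2-TZVP//B3LYP-D3(BJ)/def2-SVP in the gas phase came out 9.8 kcal/mol too low.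

For the two fragments the calculation has a reaction energy in electronic energy between the separate, relaxed molecules of the two sides at ωB97M-V/def2-TZVP//B3LYP-D3(BJ)/def2-SVP in the gas phase that comes to 21.9 kcal/mol. The medium is the next question. Going from the gas phase to the SMD (solvation model based on density) continuum model of acetonitrile at B3LYP-D3(BJ)/def2-SVP, in electronic energy, moves the barrier, counted from the reactant at its lowest located minimum, by 1.0 kcal/mol, which counts as about the same. Going from the gas phase to the SMD (solvation model based on density) continuum model of toluene at B3LYP-D3(BJ)/def2-SVP, in electronic energy, moves the barrier, counted from the reactant at its lowest located minimum, by 0.8 kcal/mol, which counts as about the same.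

The geometry of the ring now comes into view, and each of the two breaking bonds can be traced from ring to saddle point. The carbon-oxygen bond of the ring has C2-O8 measuring 1.37 Å at the reactant end of the path. The optimised saddle point has C2-O8 measuring 2.04 Å at the transition state. The forecast of 1.92 Å for C2-O8 came out 0.12 Å too short, which counts as a hit. The sulfur-carbon bond of the ring has S3-C1 measuring 1.79 Å at the reactant end of the path. The same saddle point brings S3-C1 measuring 2.19 Å at the transition state. The forecast of 2.40 Å for S3-C1 came out 0.21 Å too long.

The electronic side of the saddle point remains. By bond order is meant the Wiberg bond order in the IAO basis, by charge the IAO charge, at B3LYP-D3(BJ)/def2-SVP. The breaking bonds stand at a bond order of 0.27 for C2-O8 at the transition state and a bond order of 0.53 for S3-C1. The two bonds that gain order without breaking stand beside them, with a bond order of 2.19 for C2-N7 and a bond order of 1.54 for C1-O8. The charges on the atoms of the departing unit can be read from reactant to saddle point. The oxygen in the ring carries -0.30 e on O8 at the reactant end of the path and -0.43 e on O8 at the transition state. The carbonyl carbon carries 0.37 e on C1 at the reactant end of the path and 0.51 e on C1 at the transition state.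

How far the two breaking bonds have travelled is the last question. C2-O8 has covered 74% of the way to its product bond order, and S3-C1 has covered 50% of the way to its product bond order. On average the two breaking bonds stand at 62% of their change in bond order. The breaking pair shows a synchronicity of 0.80 at the transition state. Along the reaction coordinate, the path has a single stage. At the transition state, C2-O8 is further along than S3-C1. The forecaster's guess that S3-C1 would be stretched further, with the ring opened mainly at sulfur, does not hold. The blind forecast that the transition state would be central does not hold: the saddle point is late.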